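The starting amine `C[CH2:9][N:6]1[CH2:1][C@H]1C` is a three-membered ring of one nitrogen and two carbons. One ring carbon carries a methyl group; the other ring carbon, C1, is a methylene. The nitrogen N6 carries an ethyl group, and C9 is the methylene carbon of that ethyl group, bonded to N6 on one side and to a methyl group on the other. C1 and C9 are thus both attached to N6, and each holds a hydrogen that takes part: H1 on C1, H9 on C9.

With labels the step reads `C[C@H]1[N:6]([CH2:9]C)[CH2:1]1>>C[C@H]1[N+:6]([CH-:9]C)=[CH:1]1.[H][H]`. C1-H1 breaks, C9-H9 breaks, and H9-H1 forms, so the two hydrogens leave as a hydrogen molecule. What stays behind is `C[CH-:9][N+:6]1=[CH:1][C@H]1C`. As drawn, N6 now has a positive formal charge and a double bond to C1 inside the small ring, while C9 has a negative formal charge next to it. A neutral, saturated amine gives a product with separated formal charges and a double bond within a three-membered ring.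

How high is the barrier for pulling two hydrogens off two carbons that flank the same nitrogen? How does the number depend on the level chosen for the energy? A convention is needed before any energy is quoted: the level is B3LYP-D3(BJ)/def2-SVP in the gas phase and the energies are given in electronic energy, unless something else is named; a barrier is counted from the minimum at the reactant end of the path.

For the loss of hydrogen from C1 and C9, the optimised saddle point leads to a barrier in electronic energy above the minimum at the reactant end of the path at B3LYP-D3(BJ)/def2-SVP in the gas phase that comes to 80.5 kcal/mol. The product side is described by a reaction energy of 70.4 kcal/mol in electronic energy between the minima at the two ends of the path at B3LYP-D3(BJ)/def2-SVP in the gas phase.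

What does the dispersion term contribute here? With that term left out, the energies on the same set of structures yield a barrier in electronic energy above the minimum at the reactant end of the path at B3LYP/def2-SVP//B3LYP-D3(BJ)/def2-SVP in the gas phase that comes to 82.1 kcal/mol. Put as a shift, at B3LYP-D3(BJ)/def2-SVP, in electronic energy, the D3(BJ) dispersion term lowers the barrier, counted from the minimum at the reactant end of the path, by 1.6 kcal/mol. For the two ends of the path this level has a reaction energy of 70.4 kcal/mol in electronic energy between the minima at the two ends of the path at B3LYP/def2-SVP//B3LYP-D3(BJ)/def2-SVP in the gas phase.

What does the remaining level say about the same set of structures? There the calculation finds a barrier in electronic energy above the minimum at the reactant end of the path at M06-2X/def2-TZVP//B3LYP-D3(BJ)/def2-SVP in the gas phase that comes to 89.5 kcal/mol. The charged product and the hydrogen molecule come with a reaction energy of 75.4 kcal/mol in electronic energy between the minima at the two ends of the path at M06-2X/def2-TZVP//B3LYP-D3(BJ)/def2-SVP in the gas phase. Set against the level of the geometries, in electronic energy in the gas phase, the change from B3LYP-D3(BJ)/def2-SVP to M06-2X/def2-TZVP//B3LYP-D3(BJ)/def2-SVP raises the barrier, counted from the minimum at the reactant end of the path, by 8.9 kcal/mol.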